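Start at the reactant end of the path, with every bond as drawn in `Clc1ccccc1[C:8]1([C:9](=[O:3])[N-:1][Br:6])CCC1`. The negative charge is drawn on N1, and N1 holds two partners: Br6 and the carbonyl carbon C9. C9 carries O3 as its double-bonded oxygen and is joined on its other side to C8. C8 is a quaternary ring carbon: it bears the chlorophenyl group and two ring methylene groups. The saturated ring has four carbon atoms, and it stays closed in the drawing of the product. The chlorine stays on its benzene ring, and no bond of that ring appears among the changes.

Written out in full, the step runs `Clc1ccccc1[C:8]1([C:9](=[O:3])[N-:1][Br:6])CCC1>>Clc1ccccc1[C:8]1([N:1]=[C:9]=[O:3])CCC1.[Br-:6]`. As drawn, from left to right, this step is a Hofmann rearrangement of an N-haloamide anion to an isocyanate and a halide ion.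

Compare the two sides atom by atom. On the right, C8 is bonded to N1, and C9 is bonded to N1 and O3 alone. O3 stays on C9 on both sides. Br6 stands apart as bromide, `[Br-:6]`, and the organic product is `[O:3]=[C:9]=[N:1][C:8]1(c2ccccc2Cl)CCC1`. The negative charge now stands on Br6. Read as bond changes, C8-N1 forms, and C8-C9 and N1-Br6 break. C9-N1 rises to a double bond. That leaves plain questions about the order of events and the cost, and the path answers them one at a time.

Two conventions come in here. By bond order is meant the Wiberg bond order in the IAO basis. Throughout, energies are given in electronic energy at B3LYP-D3(BJ)/ma-def2-SVP (with p functions on hydrogen) in a conductor-like polarizable continuum model of water and a barrier is counted from the minimum at the reactant end of the path, unless something else is named; the geometries were optimised in that medium too.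

Look at C8-N1, C8-C9 and N1-Br6: the point at 2% of the stretch of the path in which the bonds change has an electronic energy at B3LYP-D3(BJ)/ma-def2-SVP (with p functions on hydrogen) in a conductor-like polarizable continuum model of water of 5.8 kcal/mol above the minimum at the reactant end of the path, with 2.38 Å for C8-N1 (bond order 0.03), 1.62 Å for C8-C9 (0.84), 2.15 Å for N1-Br6 (0.83).

Where does the transition state lie? The transition state is reached at 35% of the stretch of the path in which the bonds change. Is that transition state early or late? Early or late is judged here by the bond orders: on average the three forming and breaking bonds have come 43% of their way at the transition state (early under 40%, late over 60%), which makes it central; the place on the way, in per cent of the stretch, is a second measure. How high does the path climb to that transition state? The calculation finds a 15.2 kcal/mol barrier at B3LYP-D3(BJ)/ma-def2-SVP (with p functions on hydrogen) in a conductor-like polarizable continuum model of water, in electronic energy, above the minimum at the reactant end of the path. A second energy calculation on the same structures gives a 20.4 kcal/mol barrier at ωB97M-V/def2-TZVP//B3LYP-D3(BJ)/ma-def2-SVP (with p functions on hydrogen) in a conductor-like polarizable continuum model of water, in electronic energy, above the minimum at the reactant end of the path.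

Do the bonds change together or one after the other? Along the path C8-N1 lags behind N1-Br6, and along the path C8-N1 lags behind C8-C9. Along the path the bonds change in one stage.

Now take C8-N1, C8-C9 and N1-Br6 once more: the point at 76% of the stretch of the path in which the bonds change has an electronic energy at B3LYP-D3(BJ)/ma-def2-SVP (with p functions on hydrogen) in a conductor-like polarizable continuum model of water of 12.0 kcal/mol below the minimum at the reactant end of the path, with 1.69 Å for C8-N1 (bond order 0.71), 2.15 Å for C8-C9 (0.09), 3.03 Å for N1-Br6 (0.01). The path goes on beyond the point at 76% of that stretch: the energy there is still 31.5 kcal/mol above the minimum at the product end of the path. The whole step has a reaction energy of -43.5 kcal/mol at B3LYP-D3(BJ)/ma-def2-SVP (with p functions on hydrogen) in a conductor-like polarizable continuum model of water, in electronic energy, between the minima at the two ends of the path.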